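At the reactant end of the path there are two molecules, and the whole step as drawn is `[BH3-:5][NH3+:6].c1coc([N:7]=[CH2:2])c1>>[BH2:5][NH2:6].c1coc([NH:7][CH3:2])c1`. On the left stands `[BH3-:5][NH3+:6]`: boron B5 joined to nitrogen N6, three hydrogens on each. H5 is one of those on B5, and H6 is one of those on N6. Its partner is `[CH2:2]=[N:7]c1ccco1`. This molecule carries a five-membered ring with one oxygen in it. Hanging off that ring is N7, doubly bonded to C2, a methylene end.

As drawn, from left to right, this step is a transfer of two hydrogens from an amine borane to an imine.

Reading the drawing atom by atom, H5 goes from B5 to C2 and H6 goes from N6 to N7. So two bonds form, H5-C2 and H6-N7, and two break, B5-H5 and H6-N6. C2-N7 drops to a single bond. On the right, `[CH3:2][NH:7]c1ccco1` has a methyl group where the methylene end was, with the former H6 now on N7. The other product, `[BH2:5][NH2:6]`, keeps B5 joined to N6, with two hydrogens on each. The ring with its oxygen takes no part in this: none of its atoms carries a label.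

The drawing tells me which atoms swap partners. What I want from the path is where its highest point lies, how high that is, and how far the bonds have come there. For that I need the calculation.

The level is B3LYP-D3(BJ)/def2-SVP in the gas phase and the energies are given in electronic energy, unless something else is named; a barrier is counted from the complex of the two partners. The charges are IAO charges and the bond orders are of Wiberg's kind, in the IAO basis.

Watch H6 and H5, the two hydrogens that change partners: at 5% of the stretch of the path in which the bonds change the electronic energy at B3LYP-D3(BJ)/def2-SVP in the gas phase is 8.3 kcal/mol above the complex of the two partners, with H6-N7 at 1.74 Å (bond order 0.11), H5-C2 at 1.96 Å (0.08), H6-N6 at 1.05 Å (0.79), B5-H5 at 1.23 Å (0.88).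

Where does the transition state lie? The transition state comes at 43% of the stretch of the path in which the bonds change. What do the four drawn bonds look like there? At 43% of the stretch of the path in which the bonds change the electronic energy at B3LYP-D3(BJ)/def2-SVP in the gas phase is 14.4 kcal/mol above the complex of the two partners, with H6-N7 at 1.46 Å (bond order 0.29), H5-C2 at 1.40 Å (0.43), H6-N6 at 1.16 Å (0.60), B5-H5 at 1.39 Å (0.51).

How high is the path at that point? The calculation gives a barrier of 14.4 kcal/mol in electronic energy above the complex of the two partners at B3LYP-D3(BJ)/def2-SVP in the gas phase. Beside it stands a barrier of 18.3 kcal/mol in electronic energy above the complex of the two partners at ωB97M-V/def2-TZVP//B3LYP-D3(BJ)/def2-SVP in the gas phase.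

How far have the bonds come by then? Judged by how far the bond changes have come at the transition state, 36% on average (under 40% early, over 60% late), the transition state is early; the per cent of the stretch says where it lies on the way, which is another measure. Along the path the bonds change in one stage.

Turn again to N7 and C2, the two atoms taking up the hydrogens: at 98% of the stretch of the path in which the bonds change the electronic energy at B3LYP-D3(BJ)/def2-SVP in the gas phase is 14.7 kcal/mol below the complex of the two partners, with H6-N7 at 1.02 Å (bond order 0.86), H5-C2 at 1.11 Å (0.88), H6-N6 at 2.03 Å (0.04), B5-H5 at 1.91 Å (0.07).

At 98% of that stretch the path is not yet at its end: the energy there lies 8.7 kcal/mol above the minimum at the product end of the path. The step shows a reaction energy in electronic energy between the minima at the two ends of the path at B3LYP-D3(BJ)/def2-SVP in the gas phase that comes to -23.4 kcal/mol.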